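The question is which bonds between the labelled atoms have to be made, which change their order in `Clc1ccc([CH:5]=[N+:1]=[N-:6])cc1.CC(=O)[C:2]#[CH:4]>>CC(=O)[C:2]1=[CH:4][N:6]=[N:1][C@@H:5]1c1ccc(Cl)cc1`, and what barrier the calculation gives for this step. As drawn, from left to right, this step is a 1,3-dipolar cycloaddition of a diazo compound to an alkyne.

C5-C2 and N6-C4 have to be made: these are the two bonds that form. No bond breaks outright. C5-N1 drops to a single bond, and C2-C4, the triple bond of the alkyne, drops to a double bond. N6-N1 is drawn as a double bond on both sides of the arrow.

The molecule on the left is a diazo compound, built on the chain C5, N1, N6, with a double bond drawn between each neighbouring pair. C5 carries one hydrogen and a benzene ring, and that ring bears a chlorine para to C5. N1 carries the formal positive charge and N6, the end of the chain, the formal negative charge. The second molecule is a terminal alkyne. C4 carries one hydrogen, and C2 carries an acetyl group, a carbonyl carbon with a methyl group on it. Each end of the chain meets one alkyne carbon: C5 meets C2, and N6 meets C4.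

The product holds a new ring of five atoms, running C2, C4, N6, N1, C5, and it has no formal charges. C5 is now a saturated stereocentre, drawn with one configuration, bearing its hydrogen and the chlorophenyl group.

The geometries come from B3LYP-D3(BJ)/def2-SVP; the barriers, electronic energies in the gas phase, count from the separated molecules. This step's barrier reads 6.1 kcal/mol at B3LYP-D3(BJ)/def2-SVP and 9.8 kcal/mol at ωB97M-V/def2-TZVP, a move by +3.7 kcal/mol. Eight of ten of the 226 steps of its class computed alike show a move between +2.8 kcal/mol and +6.4 kcal/mol, with a median of +3.7 kcal/mol: this step lies inside that span. A next step of this class computed alike: its barrier at B3LYP-D3(BJ)/def2-SVP plus the class's median, give or take 2.7 kcal/mol, is what to expect at ωB97M-V/def2-TZVP: it held in eight of ten or more of these steps. On this step itself 6.1 kcal/mol with the median added gives 9.8 kcal/mol, 0.0 kcal/mol from the 9.8 kcal/mol at ωB97M-V/def2-TZVP: within that allowance.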